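`N#C[C:7]1=[CH:5]C[CH:2]=[CH:3]1.N#C[CH:1]=[CH2:8]`

Let us draw the ring in which the bonds change before anything else. At the saddle point the reacting atoms C1, C2, C3, C7, C5 and C8 form a ring of six atoms, and the approach is exo. The whole step on the board is `N#C[C:7]1=[CH:5]C[CH:2]=[CH:3]1.N#C[CH:1]=[CH2:8]>>N#C[C:7]1=[CH:3][C@@H:2]2C[C@H:5]1[CH2:8][C@H:1]2C#N`.

We read the two molecules as drawn. The diene `N#C[C:7]1=[CH:5]C[CH:2]=[CH:3]1` is a five-membered carbocycle with a cyano group on C7. Its partner `N#C[CH:1]=[CH2:8]` carries a cyano group on C1, and C8 is the methylene end. C5-C8 forms and C2-C1 forms, two new bonds in the same step. Inside the diene, C5-C7 drops to a single bond and C3-C2 drops to a single bond, while C7-C3 rises to a double bond. In the alkene, C8-C1 drops to a single bond. What comes out is the bicyclic product `N#CC1=C[C@@H]2C[C@H]1C[C@H]2C#N`, which keeps both cyano groups.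

The saddle point and the minima on both sides are optimised at B3LYP-D3(BJ)/def2-SVP in the gas phase. Every other level we write down is a single point on those same structures. That leaves our questions on the board. How high is the climb from the two separate molecules? And what does each change of level do to that number for this one saddle point?

Before we write any energy we fix the convention: unless something else is named, an energy here is an electronic energy at B3LYP-D3(BJ)/def2-SVP in the gas phase, and a barrier is counted from the separated molecules.

We take the shifts ahead of the barriers themselves. We keep the hybrid of the geometry and go to the other basis set without the dispersion term: set against B3LYP-D3(BJ)/def2-SVP, B3LYP/6-31G(d)//B3LYP-D3(BJ)/def2-SVP raises the barrier, counted from the separated molecules, by 7.8 kcal/mol, both in electronic energy in the gas phase. With the dispersion term back in place, set against B3LYP-D3(BJ)/def2-SVP, B3LYP-D3(BJ)/6-31G(d)//B3LYP-D3(BJ)/def2-SVP moves the barrier, counted from the separated molecules, by 0.8 kcal/mol, which counts as about the same, both in electronic energy in the gas phase. Next come the two range-separated levels with the triple-zeta basis. For one of them, set against B3LYP-D3(BJ)/def2-SVP, ωB97M-V/def2-TZVP//B3LYP-D3(BJ)/def2-SVP raises the barrier, counted from the separated molecules, by 6.0 kcal/mol, both in electronic energy in the gas phase. For the other, set against B3LYP-D3(BJ)/def2-SVP, ωB97X-D/def2-TZVP//B3LYP-D3(BJ)/def2-SVP raises the barrier, counted from the separated molecules, by 7.0 kcal/mol, both in electronic energy in the gas phase.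

Now the barriers, in the same order of levels. At the geometry's own level the calculation finds an 8.5 kcal/mol barrier in electronic energy above the separated molecules at B3LYP-D3(BJ)/def2-SVP in the gas phase. The single point that leaves out the dispersion term comes to a 16.3 kcal/mol barrier in electronic energy above the separated molecules at B3LYP/6-31G(d)//B3LYP-D3(BJ)/def2-SVP in the gas phase. Beside it we write a 7.6 kcal/mol barrier in electronic energy above the separated molecules at B3LYP-D3(BJ)/6-31G(d)//B3LYP-D3(BJ)/def2-SVP in the gas phase. Then the board takes a 14.5 kcal/mol barrier in electronic energy above the separated molecules at ωB97M-V/def2-TZVP//B3LYP-D3(BJ)/def2-SVP in the gas phase. The row closes with a 15.5 kcal/mol barrier in electronic energy above the separated molecules at ωB97X-D/def2-TZVP//B3LYP-D3(BJ)/def2-SVP in the gas phase.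

The reaction energies get a row of their own, levels as above. We start with a -28.8 kcal/mol reaction energy in electronic energy between the separate, relaxed molecules of the two sides at B3LYP-D3(BJ)/def2-SVP in the gas phase. The next entry is a -22.0 kcal/mol reaction energy in electronic energy between the separate, relaxed molecules of the two sides at B3LYP/6-31G(d)//B3LYP-D3(BJ)/def2-SVP in the gas phase. Under that stands a -29.8 kcal/mol reaction energy in electronic energy between the separate, relaxed molecules of the two sides at B3LYP-D3(BJ)/6-31G(d)//B3LYP-D3(BJ)/def2-SVP in the gas phase. The computed value after it is a -31.5 kcal/mol reaction energy in electronic energy between the separate, relaxed molecules of the two sides at ωB97M-V/def2-TZVP//B3LYP-D3(BJ)/def2-SVP in the gas phase. Our final entry is a -30.2 kcal/mol reaction energy in electronic energy between the separate, relaxed molecules of the two sides at ωB97X-D/def2-TZVP//B3LYP-D3(BJ)/def2-SVP in the gas phase.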